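`CC(=O)N[CH2:9][CH2:7][N+:1](C)(C)[O-:6]`

H9-O6 has to be made, and H9-C9 and C7-N1 have to be broken: those are the three bonds to watch in `CC(=O)N[CH2:9][CH2:7][N+:1](C)(C)[O-:6]>>CC(=O)N[CH:9]=[CH2:7].C[N:1](C)[OH:6]`. The step drawn here, read from left to right, is a Cope elimination. What is the reactant? It is an open chain with an acetyl amide at one end and a charged nitrogen at the other. The amide nitrogen is bonded to C9, which bears H9 and one further hydrogen. C9 is bonded to C7, a methylene carbon, and C7 is bonded to N1. N1 carries two methyl groups and O6, with a formal positive charge on N1 and a formal negative charge on O6. Which atom takes H9? O6, in the same molecule: H9-O6 forms and H9-C9 is lost. And C7-N1? It breaks, and two neutral molecules stand on the product side. In one, C9-C7 rises to a double bond, which leaves a vinyl group on the amide nitrogen. In the other, O6 bears the former H9 and N1 bears no formal charge. Barriers from the reactant at its lowest located minimum, in electronic energy, in the gas phase, on geometries optimised at B3LYP-D3(BJ)/def2-SVP. This step's barrier reads 25.1 kcal/mol at B3LYP-D3(BJ)/def2-SVP and 28.6 kcal/mol at B3LYP-D3(BJ)/def2-TZVP, a move by +3.5 kcal/mol. In its class 81 steps are computed alike, median move +2.8 kcal/mol; eight of ten moves range from +1.5 kcal/mol to +3.7 kcal/mol: this step lies inside that span. What carries over to a next step computed alike is the barrier at B3LYP-D3(BJ)/def2-SVP plus the class's median, with an allowance of 1.3 kcal/mol, as an estimate of the barrier at B3LYP-D3(BJ)/def2-TZVP: no fewer than eight of ten counted steps lay within the allowance. If nothing is added, this step's barrier at B3LYP-D3(BJ)/def2-SVP is 3.5 kcal/mol off the one at B3LYP-D3(BJ)/def2-TZVP; the median puts the sum at 27.9 kcal/mol, a distance of 0.7 kcal/mol: within the allowance. This step is one of the 81 steps counted.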